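Azide plus alkyne, notes for later. Start at the reactant end, with two separate molecules and every bond as drawn: `C[N:3]=[N+:1]=[N-:9].C[C:4]#[C:2]c1ccccn1>>C[n:3]1[n:1][n:9][c:2](-c2ccccn2)[c:4]1C`.

Left side first. The azide is a chain of three nitrogens. N3 carries the methyl group, N1 in the middle has the formal plus charge, and N9 at the other end of the chain has the formal minus charge. N3-N1 and N1-N9 are both drawn as double bonds. The alkyne has C4 and C2 joined by a triple bond. C4 carries a methyl group, and C2 carries a pyridine ring, attached through the ring carbon next to the ring nitrogen.

Now the right side. The three nitrogens and the two alkyne carbons sit in one ring of five atoms. Going round it: N3, N1, N9, C2, C4, and back to N3. Two bonds form to close it, N3-C4 and N9-C2, and no bond is drawn as breaking. So the pairing is definite: the nitrogen with the methyl group joins the carbon with the methyl group, and the end nitrogen of the chain joins the carbon with the pyridine ring. The two methyl groups stand on neighbouring ring atoms, N3 and C4. The pyridine ring stays attached to C2.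

The step drawn here, read from left to right, is a 1,3-dipolar cycloaddition of an azide to an alkyne.

The setting, unless another is named: electronic energy, B3LYP-D3(BJ)/def2-SVP, the gas phase, with a barrier measured from the complex of the two partners. By bond order is meant the Wiberg bond order in the IAO basis, by charge the IAO charge.

Where does the transition state lie on the stretch in which N3-C4 and N9-C2 form? 28% of the stretch of the path in which the bonds change lies before the transition state. Look at N3 and C4, and at N9 and C2, at that spot: once 28% of the stretch of the path in which the bonds change lies behind, the electronic energy at B3LYP-D3(BJ)/def2-SVP in the gas phase has come to 24.1 kcal/mol above the complex of the two partners; N3-C4 measures 2.25 Å (bond order 0.24), N9-C2 measures 2.23 Å (0.27).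

How high is that transition state? The climb comes out as a barrier of 24.1 kcal/mol above the complex of the two partners, in electronic energy at B3LYP-D3(BJ)/def2-SVP in the gas phase. Beside it stands a barrier of 27.1 kcal/mol above the complex of the two partners, in electronic energy at ωB97M-V/def2-TZVP//B3LYP-D3(BJ)/def2-SVP in the gas phase.

How early or late is this transition state? At the transition state the two forming bonds stand, on average, at 20% of their change in bond order; under 40% counts as early and over 60% as late, so it is early; the per cent of the stretch measures something else, the place on the way. The path has a single stage.

Then look again at N3-C4 and N9-C2: once 98% of the stretch of the path in which the bonds change lies behind, the electronic energy at B3LYP-D3(BJ)/def2-SVP in the gas phase has come to 48.0 kcal/mol below the complex of the two partners; N3-C4 measures 1.47 Å (bond order 1.17), N9-C2 measures 1.43 Å (1.23).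

At 98% of that stretch the path is not yet at its end: the energy there lies 23.0 kcal/mol above the minimum at the product end of the path. The calculation gives a reaction energy of -71.0 kcal/mol between the minima at the two ends of the path, in electronic energy at B3LYP-D3(BJ)/def2-SVP in the gas phase.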